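How far is the reaction energy of a step like this one corrected, and what margin should I keep on the next step of its kind?

Let us begin with the groups on the two reacting carbons in `c1ccc(O[CH2:1][C:2][Cl:7])cc1>>c1ccc(O/[CH:1]=[CH:2]\[Cl:7])cc1`. C1 is a methylene carbon bearing a phenoxy group through the oxygen, and one of its two hydrogens is named H1. C2, the carbon next to it, is the carbene centre and bears the chlorine Cl7.

The step drawn here, read from left to right, is a 1,2-shift of hydrogen in a singlet carbene.

The left side is `[Cl:7][C:2][CH2:1]Oc1ccccc1`, a carbene in which C2 holds no hydrogen. The right side is `[Cl:7]/[CH:2]=[CH:1]\Oc1ccccc1`, a phenyl vinyl ether with the chlorine at C2. Each side is one molecule, and the two are isomers, with the same atoms in a different arrangement. The new bond on the product side is H1-C2, and the bond that is gone is H1-C1. Between the two carbons, C1-C2 rises to a double bond. That double bond is drawn with Cl7 and the phenoxy oxygen on the same side of it. In the product, C1 and C2 each carry one hydrogen, and the carbene centre is gone. The drawing puts no formal charge on any atom, on either side.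

In this class one molecule becomes another; energies, geometries and harmonic frequencies alike come from B3LYP-D3(BJ)/def2-SVP, gas phase; for both reaction energies the reactant side's energy is taken off the product side's: a difference between the reactant and the product, each at its lowest located minimum. This step's reaction energy: -60.8 kcal/mol in electronic energy, -59.5 kcal/mol with zero-point energy; the correction is +1.3 kcal/mol. With the count of molecules unchanged no vibration is won from free motion or lost to it; each vibration holds zero-point energy even at absolute zero, and the correction comes from how stiff the vibrations are on either side. Class aside, over 14,077 computed steps in which one molecule becomes another, none larger than 26 non-hydrogen atoms, 0.0 kcal/mol is the median correction, and from -0.9 kcal/mol to +1.8 kcal/mol lie four in five; without a class to go by, the estimate is the electronic reaction energy itself, give or take 1.8 kcal/mol. Narrowed to this class (117 counted steps) the median correction is +1.6 kcal/mol and four in five fall between +0.8 kcal/mol and +2.0 kcal/mol; this step's own correction lies inside that range. The finer rule puts the reaction energy with zero-point energy of a further step of the class at its electronic reaction energy plus 1.6 kcal/mol, margin 0.8 kcal/mol, as far as that range reaches from the median; neither margin says how accurate a reaction energy is at this level: each measures the spread of the correction. Worked on this step, the rule by the count of molecules keeps -60.8 kcal/mol; computed: -59.5 kcal/mol; 1.3 kcal/mol apart, inside the count's margin of 1.8 kcal/mol. The class's rule on this step: -60.8 kcal/mol plus 1.6 kcal/mol gives -59.2 kcal/mol, 0.3 kcal/mol from the computed -59.5 kcal/mol, inside the class's margin of 0.8 kcal/mol; here the class's rule comes nearer.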